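In the imine `C/[N:3]=[CH:9]/C`, C9 carries a methyl group and a hydrogen, N3 carries a methyl group, and a double bond joins the two. In formamidine `[H]/N=[CH:5]/[NH2:4]`, C5 carries a hydrogen and an imino group, and the amino nitrogen N4 is bonded to C5 and carries two hydrogens. The reaction as drawn is `C/[N:3]=[CH:9]/C.[H]/N=[CH:5]/[NH2:4]>>[H]/N=[CH:5]/[CH:9](C)[N:3](C)[NH2:4]`. A carbon-carbon bond forms, a nitrogen-nitrogen bond forms, a carbon-nitrogen bond breaks and a carbon-nitrogen double bond becomes a single bond: this pattern the step shares with the other members of its class, steps that start from two molecules, all from a public data set, all recomputed at one level. Of a structure only the changing bonds, and which of them have an atom in common, decide on membership; 10 non-hydrogen atoms is the largest member's size.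

The imine carbon C9 and the formamidine carbon C5 are the pair that joins: C9-C5 forms. The imine nitrogen N3 and the amino nitrogen N4 are the other pair: N3-N4 forms. N4-C5 breaks, which parts the amino group from C5. C9-N3 drops to a single bond. At the saddle point C9, N3, N4 and C5 are the four atoms of a ring. In the product `[H]/N=[CH:5]/[CH:9](C)[N:3](C)[NH2:4]`, C9 bears a hydrogen, the methyl group, N3 and C5; N3 bears its methyl group, C9 and the amino group; C5 bears a hydrogen, the imino group and C9.

In this class two molecules meet at the saddle point; its barriers here are measured from the separated molecules, at B3LYP-D3(BJ)/def2-SVP, gas phase, on that level's own geometries and harmonic frequencies. The energy that vibrations keep at absolute zero, the zero-point energy, differs between starting point and saddle point: that difference is added to the electronic barrier. For this step the calculation gives 78.9 kcal/mol in electronic energy and 80.2 kcal/mol with zero-point energy: its correction is +1.3 kcal/mol. The class is counted over 44 steps: their median correction is +0.7 kcal/mol, and four in five of them fall between 0.0 kcal/mol and +1.3 kcal/mol; the step told here lies at the upper end of that range. With 0.7 kcal/mol added, the electronic barrier met the barrier with zero-point energy within 0.7 kcal/mol in at least four of five counted steps; the same serves for a further step of the class. Applied here the rule yields 79.6 kcal/mol, the calculation 80.2 kcal/mol; that leaves 0.6 kcal/mol, which is inside the margin.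

How often such an estimate holds was counted on some computed cases of the class; for further cases it may hold less often.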